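Question: how high is the barrier of the step below, and which numbers can be quoted for that one saddle point?

In the reactant `CC(C)[B:5](C)[CH2:1][C:4]#[N:6]`, boron B5 carries a methyl group, an isopropyl group and the methylene carbon C1. C1 is bonded to the nitrile carbon C4, and C4 is triply bonded to the nitrogen N6. In the product `CC(C)[B:5](C)[N:6]=[C:4]=[CH2:1]`, B5 carries the same methyl and isopropyl groups, and its third partner is N6. The chain now ends in a methylene group at C1, and C4 is doubly bonded to both of its neighbours.

Reading the two drawings against each other, B5-N6 forms and B5-C1 breaks. C1-C4 rises to a double bond, and C4-N6 is drawn triple on the left and double on the right. The carbon C4 stands between the atom that boron leaves and the atom that it reaches.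

The step drawn here, read from left to right, is a 1,3 shift of boron from carbon to nitrogen in alpha-boryl nitriles.

Three questions are open. How high is the saddle point between these two minima? What happens to that number when the same geometries are taken to other levels? Where does the step lead?

For the energies in this answer, unless the sentence names something else, read every energy as electronic energy at ωB97M-V/def2-TZVP on geometries from B3LYP-D3(BJ)/def2-SVP in the gas phase and every barrier as measured from the reactant at its lowest located minimum. The calculation assigns this step a barrier of 27.4 kcal/mol in electronic energy above the reactant at its lowest located minimum at ωB97M-V/def2-TZVP//B3LYP-D3(BJ)/def2-SVP in the gas phase.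

The second question takes the saddle point and both minima as they stand and changes only the energy evaluation. On the geometries optimised at B3LYP-D3(BJ)/def2-SVP, the saddle point's and those of the minima on both sides, the barrier in electronic energy above the reactant at its lowest located minimum in the gas phase comes to 27.2 kcal/mol at B3LYP-D3(BJ)/def2-SVP, 28.3 kcal/mol at B3LYP/6-31G(d), 27.3 kcal/mol at B3LYP-D3(BJ)/6-31G(d), 24.9 kcal/mol at M06-2X/6-31G(d) and 27.4 kcal/mol at ωB97M-V/def2-TZVP.

Each of these levels can also be set against the level of the geometries themselves. Beginning with the first comparison, going from B3LYP-D3(BJ)/def2-SVP to B3LYP/6-31G(d)//B3LYP-D3(BJ)/def2-SVP, in electronic energy in the gas phase, raises the barrier, counted from the reactant at its lowest located minimum, by 1.1 kcal/mol. Next, going from B3LYP-D3(BJ)/def2-SVP to B3LYP-D3(BJ)/6-31G(d)//B3LYP-D3(BJ)/def2-SVP, in electronic energy in the gas phase, moves the barrier, counted from the reactant at its lowest located minimum, by 0.1 kcal/mol: the two values count as about the same. Finally, going from B3LYP-D3(BJ)/def2-SVP to M06-2X/6-31G(d)//B3LYP-D3(BJ)/def2-SVP, in electronic energy in the gas phase, lowers the barrier, counted from the reactant at its lowest located minimum, by 2.3 kcal/mol.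

The third question concerns the far end of the path, the product minimum. The step has a reaction energy of -5.9 kcal/mol in electronic energy between the minima at the two ends of the path at B3LYP-D3(BJ)/def2-SVP in the gas phase. The step also has a reaction energy of 1.6 kcal/mol in electronic energy between the minima at the two ends of the path at ωB97M-V/def2-TZVP//B3LYP-D3(BJ)/def2-SVP in the gas phase.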